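Read off `C/[C:8](O)=[C:6](/O)[NH:2][C:3](N)=O`, the reacting atoms lie in a row. C8 carries a methyl group and a hydroxyl group and is drawn with a double bond to C6. C6 carries a hydroxyl group of its own and a single bond to N2. N2 bears one hydrogen and is tied to the carbonyl carbon C3, which also holds an amino group.

What has to change to reach `[H]/[N:2]=[C:6](\O)[C:8](C)(O)[C:3](N)=O`? The carbamoyl unit around C3 leaves nitrogen and arrives on carbon. N2-C3 breaks and C3-C8 forms. N2-C6 rises to a double bond, and C6-C8 drops to a single bond. In the product C8 has four single bonds, to the methyl group, the hydroxyl group, C6 and C3, while N2 keeps its hydrogen.

What shape does the saddle point take? C3 is held between N2 and C8, and these two are joined through C6, so the reacting atoms form a ring of four atoms there: C3, N2, C6 and C8.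

Where do the geometries come from? The saddle point and the minima on both sides of it were optimised at B3LYP-D3(BJ)/def2-SVP, and every other level is a single point on those structures.

Two things are open. How high is the barrier for moving the carbamoyl unit across this ring? And how does the number differ when other levels are applied to the same structures? Before any energy the convention must stand: the level is B3LYP-D3(BJ)/def2-SVP in the gas phase and the energies are given in electronic energy, unless something else is named; a barrier is counted from the minimum at the reactant end of the path.

What does going to the second of the named levels do? For this saddle point, set against B3LYP-D3(BJ)/def2-SVP, M06-2X/def2-TZVP//B3LYP-D3(BJ)/def2-SVP raises the barrier, counted from the minimum at the reactant end of the path, by 1.1 kcal/mol, both in electronic energy in the gas phase.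

And the remaining level? Here, set against B3LYP-D3(BJ)/def2-SVP, ωB97M-V/def2-TZVP//B3LYP-D3(BJ)/def2-SVP moves the barrier, counted from the minimum at the reactant end of the path, by 1.0 kcal/mol, which counts as about the same, both in electronic energy in the gas phase.

Which barriers stand behind these shifts, and what does the level lacking the dispersion term give? In the calculation, keeping the structures of the saddle point and of the minima on both sides as B3LYP-D3(BJ)/def2-SVP gave them, the barrier in electronic energy above the minimum at the reactant end of the path in the gas phase is 57.0 kcal/mol at B3LYP-D3(BJ)/def2-SVP, 58.0 kcal/mol at B3LYP/def2-SVP, 58.1 kcal/mol at M06-2X/def2-TZVP and 56.0 kcal/mol at ωB97M-V/def2-TZVP.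

Where does the product end of the path lie against the reactant end? At the geometry's own level the step has a -12.6 kcal/mol reaction energy in electronic energy between the minima at the two ends of the path at B3LYP-D3(BJ)/def2-SVP in the gas phase. The single points yield a -10.8 kcal/mol reaction energy in electronic energy between the minima at the two ends of the path at B3LYP/def2-SVP//B3LYP-D3(BJ)/def2-SVP in the gas phase, then a -10.5 kcal/mol reaction energy in electronic energy between the minima at the two ends of the path at M06-2X/def2-TZVP//B3LYP-D3(BJ)/def2-SVP in the gas phase, and finally a -13.0 kcal/mol reaction energy in electronic energy between the minima at the two ends of the path at ωB97M-V/def2-TZVP//B3LYP-D3(BJ)/def2-SVP in the gas phase.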